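`C/[CH:2]=[CH:7]/[CH2:5][N+:1](C)(C)[O-:4]`

Two methyl groups sit on N1 and one methyl group sits on C2 in `C/[CH:2]=[CH:7]/[CH2:5][N+:1](C)(C)[O-:4]>>C[C@@H:2]([CH:7]=[CH2:5])[O:4][N:1](C)C`. The step drawn here, read from left to right, is a [2,3]-Meisenheimer rearrangement of an allylic amine oxide. The reactant has a formal positive charge on N1 and a formal negative charge on O4, which is bonded to N1. N1 also bears C5, a methylene carbon attached to C7. C7 and C2 share the double bond, and each bears one hydrogen. C2-O4 forms and C5-N1 breaks; C2-C7 drops to a single bond and C7-C5 rises to a double bond. In the product, C2 is a stereocentre bearing its methyl group, a hydrogen, O4 and C7, C5 is a terminal methylene, and N1 and O4 carry no formal charge. The geometries come from B3LYP-D3(BJ)/def2-SVP; the barriers, electronic energies in the gas phase, count from the reactant at its lowest located minimum. Between B3LYP/def2-SVP and B3LYP-D3(BJ)/def2-SVP this step's barrier moves by -1.1 kcal/mol: from 11.4 kcal/mol to 10.3 kcal/mol. The median move among 91 steps of its class computed alike is -0.5 kcal/mol; eight of ten of those steps lie between -1.2 kcal/mol and +0.2 kcal/mol: this step lies inside that span. Little comes from the class's median move, -0.5 kcal/mol, so look to the allowance; for a next step of this class computed alike, add the class's median to its barrier at B3LYP/def2-SVP and allow 0.7 kcal/mol either way for the barrier at B3LYP-D3(BJ)/def2-SVP: among the steps counted the allowance covered eight of ten or more. With nothing added this step's barriers at B3LYP/def2-SVP and at B3LYP-D3(BJ)/def2-SVP lie 1.1 kcal/mol apart; the class's median added gives a sum of 10.9 kcal/mol, 0.6 kcal/mol away: within the allowance. This step belongs to the 91 steps counted. With the geometries unchanged, a better level, ωB97M-V/def2-TZVP, gives this step a barrier of 21.0 kcal/mol.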